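The forecaster in this case worked from the drawn structures, the bonds that change, the level and the medium; it had no number of the calculation in hand. The step as drawn is `CC(=O)OC[N+:3]([BH-:8](C)C)=[CH2:5]>>CC(=O)OC[N:3]([B:8](C)C)[CH3:5]`. As drawn, from left to right, this step is a hydride shift from boron to carbon in the Lewis adduct of a borane and an imine. The step starts from the Lewis adduct of the borane and the imine, and the B-N bond stays; this calculation treats that adduct alone, in the gas phase.

On the left, N3 bears a formal positive charge and a double bond to C5, while B8 bears a formal negative charge, two methyl groups and H8. N3 also carries a methylene that leads through oxygen to the ester group. On the right, neither centre carries a formal charge, the former H8 is bonded to C5, and C5 has become a methyl carbon on N3. H8-C5 forms, B8-H8 breaks, and C5-N3 drops to a single bond.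

The forecaster reasoned that neutralising the two formal charges would make the step strongly downhill. It reasoned that a nitrogen-boron pi interaction would add to this. From that it expected a transition state on the reactant side of the path, an early one. The forecaster judged that C5 would be a strong hydride acceptor and that the hydride on B8 would be a good donor, so the electronic part of the barrier should be small. The forecaster expected the real cost to lie in geometry. The angle at the migrating hydrogen should be forced acute, and that should reduce overlap in both bonds. The forecaster judged its barrier from that balance of easy electronics and costly geometry. B8-H8 should be stretched only modestly beyond its normal length in an early step, and H8-C5 should still be long.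

Now the calculation. Along the reaction coordinate the path runs in one stage, and the saddle point has a single imaginary frequency of 338i cm-1. H8-C5 makes up 98% of the stretching of the two forming and breaking bonds in the imaginary mode, and B8-H8 makes up 2% of the stretching of the two forming and breaking bonds in the imaginary mode.

For the energies, energies are given in electronic energy at M06-2X/def2-TZVP//B3LYP-D3(BJ)/def2-SVP in the gas phase, unless something else is named, and a barrier is counted from the minimum at the reactant end of the path. In the calculation, on the geometries optimised at B3LYP-D3(BJ)/def2-SVP, the saddle point's and those of the minima on both sides, the barrier in electronic energy above the minimum at the reactant end of the path in the gas phase comes to 24.9 kcal/mol at B3LYP-D3(BJ)/def2-SVP, 24.8 kcal/mol at B3LYP-D3(BJ)/def2-TZVP, 25.1 kcal/mol at M06-2X/6-31G(d), 24.6 kcal/mol at ωB97X-D/6-311+G(d,p) and 24.7 kcal/mol at M06-2X/def2-TZVP. The blind forecast of 17.0 kcal/mol for the barrier in electronic energy above the minimum at the reactant end of the path at M06-2X/def2-TZVP//B3LYP-D3(BJ)/def2-SVP in the gas phase lies 7.7 kcal/mol under the calculated value. The step as a whole carries a -39.3 kcal/mol reaction energy in electronic energy between the minima at the two ends of the path at M06-2X/def2-TZVP//B3LYP-D3(BJ)/def2-SVP in the gas phase.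

For the breaking bond, the optimised structures show B8-H8 measuring 1.23 Å at the reactant end of the path and B8-H8 measuring 1.27 Å at the transition state. The forecast of 1.38 Å for B8-H8 is 0.11 Å longer than the calculated value. The forming bond comes to H8-C5 measuring 1.09 Å at the product end of the path, set against H8-C5 measuring 1.97 Å at the transition state. The forecast of 1.48 Å for H8-C5 is 0.49 Å shorter than the calculated value.

How far the bonds have come needs a scale, and here charges are IAO charges and bond orders are Wiberg bond orders in the IAO basis, at B3LYP-D3(BJ)/def2-SVP. The path pairs H8 with a charge of -0.06 e at the reactant end of the path with H8 with a charge of -0.02 e at the transition state. It likewise pairs C5 with a charge of -0.07 e at the reactant end of the path with C5 with a charge of 0.03 e at the transition state. The calculation assigns H8-C5 with a bond order of 0.10 and B8-H8 with a bond order of 0.79. Around N3 stand C5-N3 with a bond order of 1.54 and B8-N3 with a bond order of 0.59. In terms of progress, H8-C5 has made 10% of its change in bond order, and B8-H8 has made 17% of its change in bond order. On average the two forming and breaking bonds stand at 13% of their change in bond order. The two changes show a synchronicity of 0.75 at the transition state. The blind forecast that the transition state would be early holds: this is an early transition state.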